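You ask how high the barrier of this step is, and which number you quote when one saddle point can carry several.

Look at the drawn reaction first: `C/[C:8](C1OCCO1)=[S+:5]\[O-:4].COC(=O)[CH:1]=[CH2:2]>>COC(=O)[C@@H:1]1[C@:8](C)(C2OCCO2)[S:5][O:4][CH2:2]1`. In `C/[C:8](=[S+:5]\[O-:4])C1OCCO1`, C8 carries a methyl group and a dioxolane ring and is double-bonded to S5. S5 is bonded to O4, with the formal positive charge on S5 and the formal negative charge on O4. In `[CH2:2]=[CH:1]C(=O)OC`, C1 bears the methoxycarbonyl group and C2 is a methylene end. As drawn, from left to right, this step is a 1,3-dipolar cycloaddition of a sulfine (a thiocarbonyl oxide) to an alkene. C8-C1 forms and O4-C2 forms, so a ring of five atoms closes, made up of C8, S5, O4, C2 and C1. C8-S5 drops to a single bond. C1-C2 drops to a single bond too.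

The forecaster reasoned that pairing C8 with C1 would put the methyl group and the dioxolane ring next to the ester group. It expected this to add a penalty to the barrier of the dipole. The forecaster thought that two sigma bonds in place of two pi bonds should release energy. It also expected the delocalized sulfine, the weak sulfur-oxygen bond of the new ring and the heavily substituted C8 to temper that release.

Before any energy, we have to fix what is being quoted. The level is ωB97M-V/def2-TZVP//B3LYP-D3(BJ)/def2-SVP in the gas phase and the energies are given in electronic energy, unless something else is named; a barrier is counted from the separated molecules. The calculation finds a barrier of 18.4 kcal/mol in electronic energy above the separated molecules at ωB97M-V/def2-TZVP//B3LYP-D3(BJ)/def2-SVP in the gas phase. On the height of this saddle point, the blind forecast of 20.5 kcal/mol for the barrier in electronic energy above the separated molecules at ωB97M-V/def2-TZVP//B3LYP-D3(BJ)/def2-SVP in the gas phase was 2.1 kcal/mol too high.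

Next comes the level of theory: keeping the structures of the saddle point and of the minima on both sides as B3LYP-D3(BJ)/def2-SVP gave them, the barrier in electronic energy above the separated molecules in the gas phase is 5.8 kcal/mol at B3LYP-D3(BJ)/def2-SVP, 6.8 kcal/mol at B3LYP-D3(BJ)/6-31G(d), 16.0 kcal/mol at ωB97X-D/6-311+G(d,p), 22.4 kcal/mol at ωB97X-D/def2-TZVP and 18.4 kcal/mol at ωB97M-V/def2-TZVP. Now take the geometry's own level as the reference point and go through the others in turn. Set against B3LYP-D3(BJ)/def2-SVP, B3LYP-D3(BJ)/6-31G(d)//B3LYP-D3(BJ)/def2-SVP moves the barrier, counted from the separated molecules, by 0.9 kcal/mol, which counts as about the same, both in electronic energy in the gas phase. Likewise, set against B3LYP-D3(BJ)/def2-SVP, ωB97X-D/6-311+G(d,p)//B3LYP-D3(BJ)/def2-SVP raises the barrier, counted from the separated molecules, by 10.2 kcal/mol, both in electronic energy in the gas phase. And set against B3LYP-D3(BJ)/def2-SVP, ωB97X-D/def2-TZVP//B3LYP-D3(BJ)/def2-SVP raises the barrier, counted from the separated molecules, by 16.6 kcal/mol, both in electronic energy in the gas phase.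

Where does the step lead? The path ends with a reaction energy in electronic energy between the minima at the two ends of the path at ωB97M-V/def2-TZVP//B3LYP-D3(BJ)/def2-SVP in the gas phase that comes to -26.7 kcal/mol. The geometry's own level arrives at a reaction energy in electronic energy between the minima at the two ends of the path at B3LYP-D3(BJ)/def2-SVP in the gas phase that comes to -30.7 kcal/mol. The two sides also have a reaction energy in electronic energy between the separate, relaxed molecules of the two sides at ωB97M-V/def2-TZVP//B3LYP-D3(BJ)/def2-SVP in the gas phase that comes to -34.2 kcal/mol. The blind forecast of -22.0 kcal/mol for the reaction energy in electronic energy between the separate, relaxed molecules of the two sides at ωB97M-V/def2-TZVP//B3LYP-D3(BJ)/def2-SVP in the gas phase was 12.2 kcal/mol too high.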